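`O=C1CC[N+:7](=[CH2:3])[N-:8]1.C[CH:1]=[CH2:2]>>C[C@@H:1]1[CH2:3][N:7]2CCC(=O)[N:8]2[CH2:2]1`

`O=C1CC[N+:7](=[CH2:3])[N-:8]1.CC(=O)O[CH:1]=[CH2:2]>>CC(=O)O[C@H:1]1[CH2:3][N:7]2CCC(=O)[N:8]2[CH2:2]1`

Taken from left to right as drawn, each of the two reactions is a 1,3-dipolar cycloaddition of an azomethine imine to an alkene.

The single change between the two structures is the group on C1: the methyl member has a methyl group there, and the acetoxy member has an acetoxy group, attached through its single-bonded oxygen. Each left-hand side has two separate molecules. One is the azomethine imine, a five-membered ring with N7 and N8 side by side, a positive charge on N7, a negative charge on N8, and a methylene end, C3, double-bonded to N7. The other is the alkene, with C1 double-bonded to the end carbon C2. Each right-hand side has one neutral molecule, made of two five-membered rings that share N7 and N8. Two new bonds are there that the left-hand side lacks: C3-C1 forms and N8-C2 forms. C3-N7 drops to a single bond, and C1-C2 drops to a single bond. Both charges are gone. On the left-hand side, the changed group is on C1, an alkene carbon and one of the atoms whose bonds change. On the right-hand side, it is on that same atom, now a ring carbon bonded to C3 and C2.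

Both reaction energies are defined alike: the difference between the separate, relaxed molecules of the two sides, with the left-hand side subtracted; neither the kind of energy nor the medium changes: each number is an electronic reaction energy in the gas phase; reaction energies are ranked with their signs, the more negative being the lower, and not ranked at 1.0 kcal/mol or less apart; structures are not part of the comparison: reactants and products are those optimised at B3LYP-D3(BJ)/def2-SVP for both levels.

Taken at B3LYP-D3(BJ)/def2-SVP, the reaction energy is -42.2 kcal/mol in the methyl member's case and -42.7 kcal/mol in the acetoxy member's; with a difference of 0.5 kcal/mol no lower member is named.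

At ωB97M-V/def2-TZVP the methyl member shows a reaction energy of -44.5 kcal/mol, the acetoxy member one of -45.6 kcal/mol: the acetoxy member is lower in reaction energy by 1.1 kcal/mol.

On paper, the acetoxy member's reaction forwards and the methyl member's backwards add up to an exchange, whose energy is the acetoxy member's reaction energy less the methyl member's.

The methyl member's reaction energy shifts by -2.3 kcal/mol between B3LYP-D3(BJ)/def2-SVP and ωB97M-V/def2-TZVP; the acetoxy member's shifts by -2.9 kcal/mol; that takes the difference from -0.5 kcal/mol to -1.1 kcal/mol: a change of 0.6 kcal/mol.

The count for this class covers 288 pairs built from 303 reactions: this change of level shifts a reaction energy by 2.0 kcal/mol and the difference within a pair by 0.5 kcal/mol, median sizes; in eight pairs out of ten the difference changes by at most 1.0 kcal/mol; 200 pairs can be ranked at B3LYP-D3(BJ)/def2-SVP, and at ωB97M-V/def2-TZVP the ranking is unchanged in 180, reversed in none and lost, as too close, in 20; this pair is one of the pairs counted for the class.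

On a further pair from this class, no correction is applied: the difference at B3LYP-D3(BJ)/def2-SVP is taken over at ωB97M-V/def2-TZVP, and eight times out of ten that misses by 1.0 kcal/mol or less; the ranking is kept in 180 of 200 ranked pairs; one reaction energy alone shifts by 2.0 kcal/mol in the median, at least double the 0.5 kcal/mol of a difference; the accuracy of either level is not what these counts test.

In this pair the difference changes by 0.6 kcal/mol, within the rule's 1.0 kcal/mol; the call is too close at B3LYP-D3(BJ)/def2-SVP; at ωB97M-V/def2-TZVP the lower reaction energy belongs to the acetoxy member.

How often such an estimate holds was counted on some computed cases of the class; for further cases it may hold less often.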